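Let us see what sits on the reacting atoms in `[N-:1]=[N+:3]=[O:4].CCO[C:2](C)=[CH2:6]>>CCO[C@:2]1(C)[O:4][N:3]=[N:1][CH2:6]1`: C2 carries an ethoxy group and a methyl group, C6 is a methylene end, and the other partner is a chain of N1, N3 and O4 with no substituent at all. Two new bonds, O4-C2 and N1-C6, close a ring of five atoms. O4-N3 and C2-C6 each drop to a single bond.

As drawn, from left to right, this step is a 1,3-dipolar cycloaddition of nitrous oxide to an alkene.

What can we say with only the structures on the board? The forecaster reasoned that nitrous oxide would be a poor partner with its pi system strongly held, and that a barrier with a plain alkene should be high. The ethoxy group on C2 should push electron density onto C6, and that should pair C6 with N1 as the electrophilic end. The forecaster concluded that these groups would bring the barrier noticeably down from that of an unactivated alkene. For the overall energy the forecaster reasoned that two pi bonds would be traded for two sigma bonds. The loss of the stabilization of nitrous oxide on ring closure should eat into the gain. The forecaster expected the step to release energy on balance.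

Now we fix our convention: the level is ωB97M-V/def2-TZVP//B3LYP-D3(BJ)/def2-SVP in the gas phase, the energies are given in electronic energy and a barrier is counted from the separated molecules, unless something else is named. For the saddle point, the calculation gives a 29.6 kcal/mol barrier in electronic energy above the separated molecules at ωB97M-V/def2-TZVP//B3LYP-D3(BJ)/def2-SVP in the gas phase. The blind forecast of 26.0 kcal/mol for the barrier in electronic energy above the separated molecules at ωB97M-V/def2-TZVP//B3LYP-D3(BJ)/def2-SVP in the gas phase turned out 3.6 kcal/mol too low.

So what does this number become as we change the kind of energy? Zero-point energy comes first, and the board now carries a 30.5 kcal/mol barrier in electronic energy with zero-point energy above the separated molecules at ωB97M-V/def2-TZVP//B3LYP-D3(BJ)/def2-SVP in the gas phase. The enthalpy of activation is the heat content of the saddle point minus that of the separated molecules, with zero-point and thermal terms included. Next we write a 29.8 kcal/mol barrier in enthalpy above the separated molecules at ωB97M-V/def2-TZVP//B3LYP-D3(BJ)/def2-SVP in the gas phase. Free energy brings a 41.3 kcal/mol barrier in free energy (harmonic, 1 atm) above the separated molecules at ωB97M-V/def2-TZVP//B3LYP-D3(BJ)/def2-SVP in the gas phase. The low modes come next, with a 41.6 kcal/mol barrier in free energy (low modes after Grimme, 1 atm) above the separated molecules at ωB97M-V/def2-TZVP//B3LYP-D3(BJ)/def2-SVP in the gas phase. Moving the standard state, we reach a 39.4 kcal/mol barrier in free energy (harmonic, 1 M) above the separated molecules at ωB97M-V/def2-TZVP//B3LYP-D3(BJ)/def2-SVP in the gas phase.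

Now we keep the structures and change the method. Level after level on the same structures (the saddle point and the minima on both sides, from B3LYP-D3(BJ)/def2-SVP), the barrier in electronic energy above the separated molecules in the gas phase reads 23.2 kcal/mol at B3LYP-D3(BJ)/def2-SVP, 25.9 kcal/mol at B3LYP/6-31G(d), 20.4 kcal/mol at B3LYP-D3(BJ)/6-31G(d), 27.8 kcal/mol at ωB97X-D/def2-SVP and 29.6 kcal/mol at ωB97M-V/def2-TZVP. Taking one level on its own, with B3LYP-D3(BJ)/def2-SVP as the reference, ωB97X-D/def2-SVP//B3LYP-D3(BJ)/def2-SVP gives a barrier, counted from the separated molecules, that is 4.6 kcal/mol higher, in electronic energy in the gas phase.

Last we put a continuum around the same saddle point. At B3LYP-D3(BJ)/def2-SVP, in electronic energy, the SMD (solvation model based on density) continuum model of toluene in place of the gas phase lowers the barrier, counted from the separated molecules, by 1.6 kcal/mol. In the other medium, at B3LYP-D3(BJ)/def2-SVP, in electronic energy, the SMD (solvation model based on density) continuum model of acetonitrile in place of the gas phase lowers the barrier, counted from the separated molecules, by 2.9 kcal/mol.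

Where does the step lead? The path ends with a -11.9 kcal/mol reaction energy in electronic energy between the minima at the two ends of the path at ωB97M-V/def2-TZVP//B3LYP-D3(BJ)/def2-SVP in the gas phase. The free molecules show a -13.8 kcal/mol reaction energy in electronic energy between the separate, relaxed molecules of the two sides at ωB97M-V/def2-TZVP//B3LYP-D3(BJ)/def2-SVP in the gas phase. The blind forecast of -18.0 kcal/mol for the reaction energy in electronic energy between the separate, relaxed molecules of the two sides at ωB97M-V/def2-TZVP//B3LYP-D3(BJ)/def2-SVP in the gas phase turned out 4.2 kcal/mol too low.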